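`[CH:2]#[N+:4][CH2-:7].CC(C)(C)[C:6]#[CH:9]>>CC(C)(C)[C:6]1=[CH:9][CH2:7][N:4]=[CH:2]1` is the tert-butyl member, `[CH:2]#[N+:4][CH2-:7].C[Si](C)(C)C[C:6]#[CH:9]>>C[Si](C)(C)C[C:6]1=[CH:9][CH2:7][N:4]=[CH:2]1` the (trimethylsilyl)methyl member. The pair shown is made of two reactions of a single class: each time, from left to right as drawn, a 1,3-dipolar cycloaddition of a nitrile ylide to an alkyne.

Same in both: the left-hand side pairs the nitrile ylide `[CH:2]#[N+:4][CH2-:7]` with an alkyne, and the right-hand side is one neutral molecule with a five-membered ring. Ylide atoms: C2 is the carbon with one hydrogen, triply bonded to N4, and C7 is the methylene end on N4. Formal charges on the left: plus on N4, minus on C7. The right has none. Alkyne atoms: C6 bears the varied group, C9 bears a hydrogen. The right-hand side has two new bonds, C2-C6 and C7-C9, and the ring runs C2, C6, C9, C7, N4. No pair of atoms bonded on the left is unbonded on the right. What is gone is the two triple bonds: C6-C9 is triple on the left and double on the right, and the carbon-nitrogen triple bond of the ylide is a double bond in the ring.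

The one change is the group on C6, an atom whose bonds change, and it sits there on both sides. In the tert-butyl member, the central carbon of the tert-butyl group is bonded straight to C6. In the (trimethylsilyl)methyl member, a methylene carbon is bonded to C6 and carries the trimethylsilyl group, which puts silicon two bonds from C6.

Reaction energies are ranked with their signs, the more negative being the lower, and not ranked at 1.0 kcal/mol or less apart; reactants and products keep the structures optimised at B3LYP-D3(BJ)/def2-SVP, at whichever level their energy is computed; the reaction energies compared are electronic ones, for the gas phase; either member's reaction energy is a difference between the separate, relaxed molecules of the two sides: right-hand side less left-hand side. For the reaction energy at M06-2X/def2-TZVP the calculation returns -90.4 kcal/mol for the tert-butyl member and -89.1 kcal/mol for the (trimethylsilyl)methyl member: a difference of 1.3 kcal/mol, and the tert-butyl member lies lower. The tert-butyl member's reaction energy at ωB97M-V/def2-TZVP amounts to -94.7 kcal/mol, the (trimethylsilyl)methyl member's to -93.7 kcal/mol: a difference of 1.0 kcal/mol, too close to call. The difference, the (trimethylsilyl)methyl member's reaction energy less the tert-butyl member's, is what a formal exchange would cost or give: the (trimethylsilyl)methyl member's reaction forwards together with the tert-butyl member's backwards. As the level changes, the tert-butyl member's reaction energy shifts by -4.3 kcal/mol, the (trimethylsilyl)methyl member's by -4.6 kcal/mol; with its sign, the difference is +1.3 kcal/mol before and +1.0 kcal/mol after the change, 0.3 kcal/mol apart. From 305 reactions of this class 330 pairs were formed and counted: the median sizes are 4.7 kcal/mol for the shift of a reaction energy and 0.2 kcal/mol for the change of a difference; in eight pairs out of ten the change stays at 0.5 kcal/mol or less; ranking is possible at M06-2X/def2-TZVP for 187 pairs: at ωB97M-V/def2-TZVP the ranking comes out the same in 174, opposite in none, too close to call in 13; this pair was itself counted for the class. For a pair of the class that was not counted, take the difference as it stands at M06-2X/def2-TZVP and use that value at ωB97M-V/def2-TZVP: eight pairs out of ten stay within 0.5 kcal/mol; in 174 of the 187 ranked pairs the lower member stays the same; for a single reaction energy the median shift is 4.7 kcal/mol: at least twice a difference's 0.2 kcal/mol; the counts compare one setting with the other and give no verdict on either level. Carried over unchanged, this pair's difference would be off by 0.3 kcal/mol, within the 0.5 kcal/mol allowed; and a ranking is possible at M06-2X/def2-TZVP (the tert-butyl member lower) but not at ωB97M-V/def2-TZVP.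

How often such an estimate holds was counted on some computed cases of the class; for further cases it may hold less often.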